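In `OC[c:7]1nc[cH:1][n:5][n:4]1.Clc1ccc(C[C:2]#[CH:3])cc1>>OC[c:7]1nc[cH:1][cH:3][c:2]1Cc1ccc(Cl)cc1.[N:5]#[N:4]`, the hydroxymethyl group sits on C7 of the six-membered ring of the first reactant. C7 is bonded to N4 and to a ring nitrogen that carries no label. C1 bears a hydrogen and is bonded to N5, and N5 is bonded to N4. On the alkyne, C3 is the terminal carbon with its hydrogen, while C2 carries a methylene group joined to a benzene ring that bears chlorine.

Which bonds must change to reach the products? C7-C2 and C1-C3 form, and C7-N4 and N5-C1 break. N4 and N5 leave as dinitrogen. The product ring has six atoms again, and the hydroxymethyl group on C7 and the methylene group on C2 now stand on neighbouring ring atoms.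

What does the path between these two sides look like? The saddle point and the minima on both sides were optimised at B3LYP-D3(BJ)/def2-SVP. The step drawn here, read from left to right, is a Diels-Alder reaction of a triazine or pyridazine with an alkyne in which dinitrogen leaves in the same kinetic step. From the saddle point the path followed at this level leads down to the aromatic ring and dinitrogen; at the bicyclic adduct's geometry, far below the saddle point, it crosses a nearly flat shelf, falling only a little, without stopping at a minimum: on this path cycloaddition and loss of dinitrogen are one step.

How high does the saddle point lie, and what separates the two sides in energy? For the numbers from here on, unless something else is named, an energy here is an electronic energy at B3LYP-D3(BJ)/def2-SVP in the gas phase and a barrier is counted from the separated molecules. The calculation gives a barrier that comes to 15.7 kcal/mol above the separated molecules, in electronic energy at B3LYP-D3(BJ)/def2-SVP in the gas phase. Between the two sides of the step stands a reaction energy that comes to -99.9 kcal/mol between the separate, relaxed molecules of the two sides, in electronic energy at B3LYP-D3(BJ)/def2-SVP in the gas phase.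

What do other levels give on these structures? Each of them is a single point on the geometries already found, and the basis set is the first thing to change. What does B3LYP-D3(BJ)/def2-TZVP give for this saddle point? Its single points yield a barrier that comes to 20.9 kcal/mol above the separated molecules, in electronic energy at B3LYP-D3(BJ)/def2-TZVP//B3LYP-D3(BJ)/def2-SVP in the gas phase. For the two sides of the step they yield a reaction energy that comes to -98.7 kcal/mol between the separate, relaxed molecules of the two sides, in electronic energy at B3LYP-D3(BJ)/def2-TZVP//B3LYP-D3(BJ)/def2-SVP in the gas phase. Set against B3LYP-D3(BJ)/def2-SVP, B3LYP-D3(BJ)/def2-TZVP//B3LYP-D3(BJ)/def2-SVP raises the barrier, counted from the separated molecules, by 5.2 kcal/mol; both barriers are in electronic energy in the gas phase.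

One question remains: what happens when the basis set of the geometry's own level stays and another functional takes the place of its functional? Single points at PBE0-D3(BJ)/def2-SVP yield a barrier that comes to 13.0 kcal/mol above the separated molecules, in electronic energy at PBE0-D3(BJ)/def2-SVP//B3LYP-D3(BJ)/def2-SVP in the gas phase. For the two sides of the step they yield a reaction energy that comes to -101.2 kcal/mol between the separate, relaxed molecules of the two sides, in electronic energy at PBE0-D3(BJ)/def2-SVP//B3LYP-D3(BJ)/def2-SVP in the gas phase. Set against B3LYP-D3(BJ)/def2-SVP, PBE0-D3(BJ)/def2-SVP//B3LYP-D3(BJ)/def2-SVP lowers the barrier, counted from the separated molecules, by 2.7 kcal/mol; both barriers are in electronic energy in the gas phase.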